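`O=c1o[cH:5][cH:9][cH:7][cH:6]1.C[C:2](C(F)(F)F)=[CH2:1]`

I start with what sits on the reacting atoms. C5 is bonded to the ring oxygen. C6 is bonded to the carbonyl carbon. Both lie in one ring, with C9 and C7 between them. C2 carries a methyl group and a trifluoromethyl group. C1 is a methylene end. Here is the step as drawn: `O=c1o[cH:5][cH:9][cH:7][cH:6]1.C[C:2](C(F)(F)F)=[CH2:1]>>C[C@@:2]1(C(F)(F)F)[C@H:6]2C(=O)O[C@H:5]([CH:9]=[CH:7]2)[CH2:1]1`. The step drawn here, read from left to right, is a Diels-Alder reaction of a 2-pyrone with an alkene.

Two bonds form: C6-C2 and C5-C1. C2-C1 drops to a single bond. C6-C7 and C9-C5 each drop to a single bond. C7-C9 rises to a double bond. In the drawn product, C5 and C6 stay linked through the ester group.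

Now the reasoning from the structures alone. The forecaster mistakenly reasoned that the ring oxygen would push electron density onto C5, when in fact that density goes to C9 and C6. On that premise it wrongly thought that C6 would be the poorer nucleophile, though C6 is the more nucleophilic end of this diene. It judged that the trifluoromethyl group would make C1 the more electrophilic end, and that the two substituents on C2 would make that carbon the less accessible one. It concluded that C5-C1 would change before C6-C2. The forecaster expected a single stage with no intermediate. It argued that the pyrone ring would have to give up some stabilization, and that an inductive group would activate the alkene only modestly. It expected a barrier larger than for a typical activated dienophile with a simple diene. It judged that the reaction would be exothermic but not strongly so. It expected the transition state to be central.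

I commit to those guesses and go to the calculation. What follows is electronic energy at B3LYP-D3(BJ)/def2-SVP in the gas phase, with each barrier counted from the complex of the two partners, wherever nothing else is named. By bond order is meant the Wiberg bond order in the IAO basis.

I take C6-C2 and C5-C1 as my two gauges. Once 4% of the stretch of the path in which the bonds change lies behind, the electronic energy at B3LYP-D3(BJ)/def2-SVP in the gas phase has come to 11.3 kcal/mol above the complex of the two partners; C6-C2 measures 2.77 Å (bond order 0.05), C5-C1 measures 2.56 Å (0.07).

Where does the transition state lie? The transition state is reached at 45% of the stretch of the path in which the bonds change. The blind forecast that the transition state would be central does not hold: judged by how far the bond changes have come, the transition state is early.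

How high is the pass? The calculation gives a 26.2 kcal/mol barrier in electronic energy above the complex of the two partners at ωB97M-V/def2-TZVP//B3LYP-D3(BJ)/def2-SVP in the gas phase. Beside it stands a 23.5 kcal/mol barrier in electronic energy above the complex of the two partners at B3LYP-D3(BJ)/def2-SVP in the gas phase. The blind forecast of 26.0 kcal/mol for the barrier in electronic energy above the complex of the two partners at B3LYP-D3(BJ)/def2-SVP in the gas phase was 2.5 kcal/mol too high.

As for the sequence, the blind forecast that C5-C1 would change before C6-C2 along the path has the numbers leaning for it: they put C5-C1 ahead, though not by enough on every measure for a firm call.

I check the shape of the path next. The forecast that the path would run in one stage holds: the path runs in one stage.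

I return to C6-C2 and C5-C1. Once 96% of the stretch of the path in which the bonds change lies behind, the electronic energy at B3LYP-D3(BJ)/def2-SVP in the gas phase has come to 7.4 kcal/mol below the complex of the two partners; C6-C2 measures 1.80 Å (bond order 0.83), C5-C1 measures 1.57 Å (0.96). At 96% of that stretch the path is not yet at its end: the energy there lies 10.7 kcal/mol above the minimum at the product end of the path. Next comes a -18.1 kcal/mol reaction energy in electronic energy between the minima at the two ends of the path at B3LYP-D3(BJ)/def2-SVP in the gas phase.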